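The reaction `[CH:8]#[N+:1][CH2-:2].FC(F)(F)[C:9]1=[CH:5]CCCC1>>FC(F)(F)[C@@:9]12CCCC[C@@H:5]1[CH:8]=[N:1][CH2:2]2` brings together the nitrile ylide `[CH:8]#[N+:1][CH2-:2]` and the ring alkene `FC(F)(F)[C:9]1=[CH:5]CCCC1`. In the ylide, C8 is bound to one hydrogen, C2 to two, and N1 stands between them. The alkene carbon C9 bears the trifluoromethyl group, and its partner C5 bears one hydrogen. C8-C5 forms at one side and C2-C9 at the other. The product is a six-membered carbocycle fused to a five-membered ring that holds the nitrogen. The second member, `COC(=O)O[C:9]1=[CH:5]CCCC1`, differs in one group: a methoxycarbonyloxy group takes the place of the trifluoromethyl group, and it is joined to C9 through an oxygen. The change sits directly on an atom that forms a new bond, and C5, next to it, forms the other.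

The forecaster reasoned that the ylide would act as a strongly nucleophilic dipole and would seek a low-lying empty orbital on the alkene. The trifluoromethyl group was expected to pull density out of the double bond and to leave C9 and C5 electron-poor. The oxygen on C9 in the other member was expected to feed a lone pair into the double bond, and that should make the alkene electron-rich and suit a nucleophilic dipole poorly. The forecaster expected the trifluoromethyl member to have the lower barrier and guessed a size for the gap. Here the level is ωB97M-V/def2-TZVP//B3LYP-D3(BJ)/def2-SVP in the gas phase, energies are told in electronic energy and a barrier is measured from the separated molecules, save where something else is named. The blind forecast that the trifluoromethyl member would have the lower barrier holds: the barrier in electronic energy above the separated molecules at ωB97M-V/def2-TZVP//B3LYP-D3(BJ)/def2-SVP in the gas phase for the methoxycarbonyloxy member, 12.3 kcal/mol, is higher than that for the trifluoromethyl member, 8.5 kcal/mol. On the size of the difference, the blind forecast of 3.0 kcal/mol for the gap by which the trifluoromethyl member would lie below the other, both barriers taken in electronic energy above the separated molecules at ωB97M-V/def2-TZVP//B3LYP-D3(BJ)/def2-SVP in the gas phase, came out 0.8 kcal/mol too small, which counts as a hit. In the calculation, the barrier in electronic energy above the separated molecules at ωB97M-V/def2-TZVP//B3LYP-D3(BJ)/def2-SVP in the gas phase of the methoxycarbonyloxy member lies 3.8 kcal/mol above that of the trifluoromethyl member.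

The two transition states come next. The bond orders are of Wiberg's kind, in the IAO basis, at B3LYP-D3(BJ)/def2-SVP. The transition state is early in both members. The varied group stands on C9. The bond to look at next is C2-C9, the one that closes on that carbon. In the optimised structures, C2-C9 at the transition state of the methoxycarbonyloxy member, 2.42 Å, is shorter than that bond at the transition state of the trifluoromethyl member, 2.50 Å. Within the trifluoromethyl member, C2-C9 at the transition state of the trifluoromethyl member, 2.50 Å, is longer than C8-C5, 2.33 Å. Within the methoxycarbonyloxy member, C2-C9 at the transition state of the methoxycarbonyloxy member, 2.42 Å, is longer than C8-C5, 2.35 Å, and C8-C5 and C2-C9 are about equally far along at the transition state of the methoxycarbonyloxy member. Across the pair, the two members are about the same in the C8-C5 distance, the share of its change in bond order that C8-C5 has made and the share of its change in bond order that C2-C9 has made, all at the transition state. Both paths end in the fused product, and the reaction energy in electronic energy between the separate, relaxed molecules of the two sides at ωB97M-V/def2-TZVP//B3LYP-D3(BJ)/def2-SVP in the gas phase for the trifluoromethyl member, -75.3 kcal/mol, and that for the methoxycarbonyloxy member, -76.2 kcal/mol, are about the same. Does the barrier go with the C2-C9 distance at the transition state in this pair? In this pair the lower barrier in electronic energy above the separated molecules at ωB97M-V/def2-TZVP//B3LYP-D3(BJ)/def2-SVP in the gas phase goes with the longer C2-C9 distance at the transition state.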